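I write down `N[c:6]1[nH][cH:7][c:11](O)[cH:10]1>>N[C:6]12N[CH:7]1[C:11](O)=[CH:10]2` and next to it `CC(C[N:2]=[CH2:5])C[NH2:4]>>CC1C[N:2]([CH3:5])[NH:4]C1`. What is the gap between the barrier of the pyrrole's closure to a fused bicycle and the barrier of the imine chain's hydrogen shift with nitrogen-nitrogen closure, in electronic energy and in free energy, and does that gap move from one kind to the other?

I start with the first reaction. The reactant is `N[c:6]1[nH][cH:7][c:11](O)[cH:10]1`. It is a pyrrole, a five-membered ring of four carbons and one nitrogen. The ring nitrogen carries a hydrogen. C6 is one neighbour of that nitrogen and bears an amino group. C7 is the nitrogen's other neighbour and bears a hydrogen. C11 is bonded to C7 and bears a hydroxyl group. C10 bears a hydrogen and links C11 back to C6. I go round once to check: C6, nitrogen, C7, C11, C10, and home to C6. Good. I count the bonds to hydrogen in this molecule: two on the amino group, one on the ring nitrogen, one on the hydroxyl group, one on C7, one on C10.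

Now the change. C6 and C7 are unbonded at the start. C6-C7 forms. That is the one new bond, and nothing breaks. The new bond runs across the old ring and divides it. One part is a three-membered ring with the nitrogen in it. The other part is a four-membered ring of carbons alone. The two rings share the new bond. The product is `N[C:6]12N[CH:7]1[C:11](O)=[CH:10]2`. What remains is a shuffle of bond orders. C11-C7 drops to a single bond. C6-C10 drops to a single bond. C11-C10 rises to a double bond. The hydroxyl group now stands on a plain carbon-carbon double bond inside the four-membered ring. C6 has four single bonds: to the amino group, to the ring nitrogen, to C7 and to C10. Every hydrogen stays on the atom that held it.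

Now the second reaction. The reactant is `CC(C[N:2]=[CH2:5])C[NH2:4]`. It is an open chain. At one end stands an imine: N2 is doubly bonded to C5, a terminal methylene carbon. At the other end stands a primary amine, N4, and H4 is one of its two hydrogens. Three carbons join N2 to N4. The middle one bears a methyl group. I count the bonds to hydrogen again: two on C5, two on each of the two chain methylene groups, one on the branching carbon, three on the methyl group, two on N4.

I commit to the changes one by one. N2-N4 forms. C5-H4 forms. N4-H4 breaks. Two bonds form and one breaks. C5-N2 drops to a single bond. The reacting atoms C5, N2, N4 and H4 form a ring of four atoms at the saddle point. The product is `CC1C[N:2]([CH3:5])[NH:4]C1`. The nitrogen-nitrogen bond closes a five-membered ring of three carbons and two nitrogens. C5 has picked up H4 and is now a methyl group on N2. N4 keeps one hydrogen. The imine is gone, and a nitrogen-nitrogen single bond is there that the chain lacked.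

Now the likeness. Each reaction makes a ring bond. Each molecule bears a primary amino group. Now the differences. The pyrrole is a ring at the outset and ends with two fused rings. The chain ends with one ring. The new ring bond joins two carbons in the pyrrole and two nitrogens in the chain. The pyrrole carries an oxygen. Reading the two lists of changing bonds side by side, one or more of the bonds that form or break in the second reaction end at a hydrogen atom, in the first reaction none does; both start from one molecule and end as one.

The level is ωB97M-V/def2-TZVP on geometries from B3LYP-D3(BJ)/def2-SVP in the gas phase throughout; each barrier is counted from the minimum at the reactant end of the path. Temperature 298.15 K; zero-point and thermal terms from a frequency calculation at B3LYP-D3(BJ)/def2-SVP. For the first reaction, in kcal/mol: 80.9 in electronic energy, 79.0 with zero-point energy, 78.6 as an enthalpy, 79.4 as a free energy (harmonic, 1 atm), 79.4 as a free energy (low modes after Grimme, 1 M). The barrier of the second reaction, kind by kind, in kcal/mol: 79.0 (electronic energy), 76.6 (with zero-point energy), 75.8 (enthalpy), 77.8 (free energy, harmonic, 1 atm), 77.6 (free energy, low modes after Grimme, 1 M). From 1 atm to 1 M neither free-energy barrier moves: in each reaction one species becomes one saddle point. Apart from the standard state, the last step moves the first reaction's barrier by 0.0 and the second's by -0.2 kcal/mol: the low modes' treatment after Grimme.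

Pyrrole closure against hydrogen shift: the first reaction's barrier less the second's is +1.9 kcal/mol in electronic energy and +1.8 kcal/mol in free energy (low modes after Grimme, 1 M): the gap moves by no more than 1.0 kcal/mol. Every changing bond of the bicycle closure joins carbon to carbon, and among the 5,257 reactions from one molecule with no hydrogen among the atoms whose bonds form or break the zero-point step has a median of -1.9 and its first and last tenth at -3.3 and -0.8 kcal/mol: the first reaction's, -1.9 kcal/mol, lies between these two tenths. H4 goes from N4 to C5, and among the 268 reactions from one molecule, where a hydrogen goes from nitrogen to carbon, the zero-point step has a median of -3.8 and its first and last tenth at -5.5 and -2.9 kcal/mol: the second reaction's, -2.4 kcal/mol, lies above the last. With the ring closure and the hydrogen shift set next to each other, adding zero-point energy moves the first reaction's barrier by -1.9 and the second's by -2.4 kcal/mol: about the same step in both. Off the drawings I have counted the bonds to hydrogen, and the first reaction has six modes above 2,500 cm-1 in the reactant and six at the saddle point; the second has twelve and eleven; in both the first count equals the number of bonds to hydrogen atoms. Hydrogen stays put in the bicycle closure and moves in the chain; the modes above 2,500 cm-1 move the first reaction's barrier by -0.5 and the second's by -4.6 kcal/mol: the second reaction's part is the lower by 4.1 kcal/mol; all other modes together move the first's by -1.4 and the second's by +2.2 kcal/mol. One reaction with a hydrogen among its reacting atoms, one free of it: this pair's two zero-point steps are about the same; in 79 of 100 pairs of this kind the zero-point step is the lower where a hydrogen is among the atoms whose bonds form or break.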